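Which bonds have to be made, and which broken? In `C/[CH:9]=[CH:1]/[CH2:4][O:5]/[CH:3]=[CH:8]/F` a new bond C8-C9 forms, and O5-C4 breaks. The other four bonds of the chain change their order in the drawing. C3-O5 rises to a double bond, and so the aldehyde group appears. C4-C1 rises to a double bond and gives the vinyl group. C8-C3 drops to a single bond. C1-C9 drops to a single bond. What comes out is `C[C@H:9]([CH:1]=[CH2:4])[C@@H:8](F)[CH:3]=[O:5]`, with the fluorine still on C8 and the methyl group still on C9, two neighbouring stereocentres.

What has to be known about the saddle point before any energy is quoted? In its optimised structure the reacting atoms form a ring of six atoms, and the shape of that ring is a boat. This saddle point and the minima on both sides of it were optimised at B3LYP-D3(BJ)/def2-SVP in the gas phase. Each other level named below is a single point on those geometries.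

A barrier is always a barrier at some level, and a sceptic wants the convention spelled out. Here, energies are given in electronic energy at B3LYP-D3(BJ)/def2-SVP in the gas phase, unless something else is named, and a barrier is counted from the reactant at its lowest located minimum.

What is still open? How high is the climb from the reactant to the boat? By how much does the number differ once the energy is taken at another level on these geometries? What does a change of basis set at that other level do to it?

The shifts are the thing to ask for at the start, with the small basis set kept. In that comparison, set against B3LYP-D3(BJ)/def2-SVP, PBE0-D3(BJ)/def2-SVP//B3LYP-D3(BJ)/def2-SVP raises the barrier, counted from the reactant at its lowest located minimum, by 3.8 kcal/mol, both in electronic energy in the gas phase. Next is the other basis set, again set against the level of the geometry. There, set against B3LYP-D3(BJ)/def2-SVP, PBE0-D3(BJ)/def2-TZVP//B3LYP-D3(BJ)/def2-SVP raises the barrier, counted from the reactant at its lowest located minimum, by 2.8 kcal/mol, both in electronic energy in the gas phase.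

And the barriers themselves, in this order of levels? For this saddle point, the barrier in electronic energy above the reactant at its lowest located minimum in the gas phase, always with the saddle point and the minima on both sides as optimised at B3LYP-D3(BJ)/def2-SVP, comes to 26.3 kcal/mol at B3LYP-D3(BJ)/def2-SVP, 30.1 kcal/mol at PBE0-D3(BJ)/def2-SVP and 29.1 kcal/mol at PBE0-D3(BJ)/def2-TZVP.

What remains is the energy between the two sides of the step. At the level of the geometry the calculation finds a reaction energy in electronic energy between the separate, relaxed molecules of the two sides at B3LYP-D3(BJ)/def2-SVP in the gas phase that comes to -18.6 kcal/mol. The single points with the small basis set yield a reaction energy in electronic energy between the separate, relaxed molecules of the two sides at PBE0-D3(BJ)/def2-SVP//B3LYP-D3(BJ)/def2-SVP in the gas phase that comes to -19.0 kcal/mol. The remaining level has a reaction energy in electronic energy between the separate, relaxed molecules of the two sides at PBE0-D3(BJ)/def2-TZVP//B3LYP-D3(BJ)/def2-SVP in the gas phase that comes to -18.9 kcal/mol.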